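`C[C:8]1(C)C[CH:5]=[C:3](N)[C:1]1=O>>C[C:8]1(C)C[CH:5]1[C:3](N)=[C:1]=O`

The reactant is a five-membered ring ketone with an amino group on its ring double bond and two methyl groups on the ring carbon next to the carbonyl group. The product carries a three-membered ring joined to an amino-substituted ketene. C8-C5 forms and C8-C1 breaks.

Atom by atom, the IAO charge, at B3LYP-D3(BJ)/def2-SVP, in e at the reactant end of the path, then at the transition state, then at the product end: C8 0.01, 0.02, 0.04; C1 0.35, 0.30, 0.38; C3 0.06, -0.05, -0.10; C5 -0.20, -0.09, -0.13.

C3 is the ring carbon that bears the amino group and sits between the carbonyl carbon and the other alkene carbon; in the calculation, the largest shift toward negative charge among the labelled atoms on the way to the transition state is C3's: 0.11 e.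

C5 is the alkene carbon with one hydrogen, joined on its other side to the ring methylene group; here the largest shift toward positive charge among the labelled atoms on the way to the transition state is C5's: 0.11 e.

Summed without regard to sign, the charge on the labelled atoms is smaller at the transition state than at either end of the path.

The Wiberg bond orders (IAO basis, at B3LYP-D3(BJ)/def2-SVP) of the bonds that change, again at the reactant end of the path, the transition state and the product end: C8-C5 0.00, 0.49, 0.92; C8-C1 0.93, 0.24, 0.03; C1-C3 1.01, 1.47, 1.65; C3-C5 1.65, 1.17, 0.99.

C8 is the carbon with the two methyl groups, and C1 is the carbonyl carbon that becomes the central carbon of the ketene. For these two bonds of C8, at the transition state C8-C1, which breaks, has gone through 76% of its change in bond order, the most among the bonds that form or break, and C8-C5, which forms, through 53%, the least.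

The Wiberg orders of an atom's own changing bonds, summed at the reactant end of the path, then at the transition state, then at the product end: C3 (C1-C3 and C3-C5): 2.66, 2.64, 2.64, with less than 0.10 between the three; C5 (C8-C5 and C3-C5): 1.65, 1.66, 1.91, with a value at the transition state that is neither its lowest nor its highest by as much as 0.10.

With the reacting atoms C8, C1, C3 and C5 arranged in a ring of four at the saddle point, the calculation gives a 91.3 kcal/mol barrier in electronic energy above the minimum at the reactant end of the path at ωB97M-V/def2-TZVP//B3LYP-D3(BJ)/def2-SVP in the gas phase.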